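Problem: for `[H]/[C-:7]=[O+:2]\[H].CNC[CH2:9]O>>CNC[CH:9](O)[CH2:7][OH:2]`, how high is the barrier, and how long are C7-H9, C9-C7 and C9-H9 at the transition state? Give the answer in the following convention. The saddle point and the energies are the RGD1 data set's: electronic energies at B3LYP-D3/TZVP in the gas phase, each side as the set optimised it, each molecule on its own. The set assigned the saddle point to this reaction with a trained classifier and reports no path followed from it at a DFT level. Bond orders (Wiberg, IAO basis) and IAO charges are ours, at B3LYP-D3(BJ)/def2-SVP on the set's geometries.

Solution. Read the structures. The small reactant `[H]/[C-:7]=[O+:2]\[H]` has a carbon, C7, drawn with a formal negative charge and a double bond to O2, which carries the formal positive charge and a hydrogen. The other reactant `CNC[CH2:9]O` has C9, the carbon that bears the hydroxyl group, with H9 attached. In the product `CNC[CH:9](O)[CH2:7][OH:2]`, C7 sits between C9 and H9. So C9-H9 breaks, while C7-H9 forms and C9-C7 forms: C7 inserts into the bond from C9 to H9. As drawn, C7-O2 drops to a single bond. The reacting atoms C7, C9 and H9 make a ring of three atoms at the transition state.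

What does that triangle look like? The optimised saddle point has C7-H9 at 1.24 Å and C9-C7 at 2.31 Å and C9-H9 at 1.39 Å at the transition state.

How far has each bond changed there? On the bond that breaks, C9-H9 stands at 63% of its change in bond order. On the two new bonds, C7-H9 stands at 62% of its change in bond order, and C9-C7 stands at 49% of its change in bond order. As an overall placement, the transition state is central.

How high is the climb? The calculation gives a 7.5 kcal/mol barrier above the separate reactants. What does the product side look like in energy? The computed result is a -73.1 kcal/mol reaction energy. For the way back there is a reverse barrier above the product that comes to 80.6 kcal/mol.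

The answer: a barrier of 7.5 kcal/mol above the separate reactants at B3LYP-D3/TZVP; C7-H9 at 1.24 Å and C9-C7 at 2.31 Å and C9-H9 at 1.39 Å at the transition state.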